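`c1ccc(-[c:3]2[n:7][cH:10][cH:6][n:2][n:4]2)cc1.CS[CH:11]=[CH2:8]>>CS[C@@H:11]1[C@:3]2(c3ccccc3)[N:7]=[CH:10][C@@H:6]([N:2]=[N:4]2)[CH2:8]1`

`c1ccc(-[c:3]2[n:7][cH:10][cH:6][n:2][n:4]2)cc1.C[Se][CH:11]=[CH2:8]>>C[Se][C@@H:11]1[C@:3]2(c3ccccc3)[N:7]=[CH:10][C@@H:6]([N:2]=[N:4]2)[CH2:8]1`

As drawn, from left to right, either reaction is a Diels-Alder reaction of an azine with an alkene or allene.

The one change between the two structures is the group on C11: the methylthio member carries a methylthio group there, with sulfur bonded to C11, and the methylseleno member carries a methylseleno group, with selenium bonded to C11. C11 is an atom that gains a bond in the reaction. The azine is the same molecule in both members. It is a ring of six atoms, three of them nitrogen and three carbon, with a phenyl group on one of the carbons. By the labels, the ring runs C3, N7, C10, C6, N2, N4 and back to C3, and the phenyl group stands on C3. The alkene has two carbons: C11, which bears the varied group, and C8, a methylene end. In both members two bonds form, C3-C11 and C6-C8, and no bond breaks outright as drawn. C11-C8 drops to a single bond, while N4-N2 and N7-C10 each rise to a double bond. C3-N4, C3-N7, N2-C6 and C10-C6 each drop to a single bond. Each product is a bridged bicycle: C3 and C6 are the bridgeheads, joined by three bridges of two atoms, N7-C10, N4-N2 and C11-C8. The phenyl group stays on C3 and the varied group on C11.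

One set of geometries, from B3LYP-D3(BJ)/def2-SVP, serves both levels; all barriers here are electronic energies in the gas phase; both members' barriers are counted from the separated molecules; at 1.0 kcal/mol or less a gap counts as too close to call.

The barriers at B3LYP/def2-SVP are 26.9 kcal/mol for the methylthio member and 28.5 kcal/mol for the methylseleno member: the two lie 1.6 kcal/mol apart, and the methylthio member has the lower barrier.

At B3LYP-D3(BJ)/def2-SVP, the methylthio member has a barrier of 13.1 kcal/mol and the methylseleno member one of 14.7 kcal/mol; the gap is 1.6 kcal/mol, and the lower barrier is the methylthio member's.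

From B3LYP/def2-SVP to B3LYP-D3(BJ)/def2-SVP the methylthio member's barrier moves by -13.8 kcal/mol and the methylseleno member's by -13.8 kcal/mol: taken as the methylseleno member's barrier less the methylthio member's, the gap is +1.6 kcal/mol before the change and after, the same to the tenth.

With 319 pairs of 277 reactions of this class counted, the sizes of the moves have these medians: 10.9 kcal/mol for a barrier, 0.9 kcal/mol for a gap; for eight of ten gaps the move is 2.1 kcal/mol or less; 210 of the pairs have a gap that is called at B3LYP/def2-SVP: at B3LYP-D3(BJ)/def2-SVP the order is kept in 143 of these, turned round in 3 and too close to call in 64; this pair is one of those counted.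

With a further pair of the class in view, carry the gap over from B3LYP/def2-SVP to B3LYP-D3(BJ)/def2-SVP unchanged and allow 2.1 kcal/mol, which covers eight cases of ten; a single barrier is another matter: its median move, 10.9 kcal/mol, is at least twice the gap's, 0.9 kcal/mol; these numbers are on the change of level alone, not on how true either level is.

Here the gap moves by 0.0 kcal/mol, which is within the allowance of 2.1 kcal/mol; the methylthio member has the lower barrier at B3LYP/def2-SVP and at B3LYP-D3(BJ)/def2-SVP alike: the order holds.

How often such an estimate holds was counted on some computed cases of the class; for further cases it may hold less often.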